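On the left of `CO[B:4](OC)[C@H:2]1[CH:6]=[CH:5][CH:8]=[C:3]1c1cccnc1>>CO[B:4](OC)[C@@:3]1(c2cccnc2)[CH:2]=[CH:6][CH:5]=[CH:8]1`, the ring carbon C2 holds a dimethoxyboryl group through B4 and one hydrogen, and the neighbouring ring carbon C3 holds a pyridyl group, linked through the pyridine carbon meta to its nitrogen. As drawn, from left to right, this step is a [1,5]-sigmatropic shift of a boryl group around a cyclopentadiene ring.

The ring has five carbons, running C2, C6, C5, C8, C3 and back to C2. C2 is its one saturated atom, with B4, a hydrogen, C3 and C6 as its four neighbours. The drawn double bonds are C5-C6 and C3-C8, and C8-C5 is the single bond that joins them. C3 holds no hydrogen, while C5, C6 and C8 hold one each. B4 is three-coordinate: it bears two methoxy oxygens and, as its third substituent, C2.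

In the step, the B4-C2 bond breaks and the B4-C3 bond forms. The double bonds of the ring change places: C3-C8 drops to a single bond, C5-C6 drops to a single bond, C2-C6 rises to a double bond and C8-C5 rises to a double bond. What is new in the product is a saturated C3 that bears both the boryl group and the pyridyl group, with C2 now a double-bonded carbon that bears only its hydrogen.

Geometries from B3LYP-D3(BJ)/def2-SVP; on them electronic energies in the gas phase, barriers from the reactant at its lowest located minimum. The barrier of this step: 19.6 kcal/mol at B3LYP-D3(BJ)/def2-SVP; 20.8 kcal/mol at B3LYP-D3(BJ)/def2-TZVP; the move, +1.2 kcal/mol. Of its class 61 steps are computed alike: for them that move has a median of +0.7 kcal/mol, and eight of ten lie between +0.3 kcal/mol and +1.1 kcal/mol: this step lies over the upper end of that span. Add the class's median to a barrier at B3LYP-D3(BJ)/def2-SVP: in eight of ten or more of these steps the sum lay within 0.4 kcal/mol of the barrier at B3LYP-D3(BJ)/def2-TZVP; on a next step of the class allow for as much. With nothing added this step's barriers at B3LYP-D3(BJ)/def2-SVP and at B3LYP-D3(BJ)/def2-TZVP lie 1.2 kcal/mol apart; with the median added the sum reads 20.3 kcal/mol and misses by 0.5 kcal/mol: outside the allowance. This step is one of the 61 steps counted.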